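A: Look at the structures as drawn. The vinyl member is `C=C[N+:7](O)([O-:8])[CH3:4]`, the carbamimidoyl member `[H]/N=C(/N)[N+:7](O)([O-:8])[CH3:4]`. In both, N7 bears a formal positive charge and four neighbours: the methyl carbon C4, the oxide oxygen O8, a hydroxyl group and the group that varies.

B: And the products?

A: `C=C[N:7](O)[O:8][CH3:4]` and `[H]/N=C(/N)[N:7](O)[O:8][CH3:4]`. The bond C4-N7 breaks and the bond C4-O8 forms. The formal charges on N7 and O8 are gone in the product.

B: Where does the one change sit?

A: Directly on N7, an atom that gives up a bond. It is one atom removed from O8 and from C4.

B: What would one expect from the structures alone?

A: The forecaster pictured N7 acquiring a lone pair at the transition state. It reasoned that the vinyl group could conjugate with that pair. The forecaster argued that the carbamimidoyl group would delocalise the same pair more strongly, and that part of this would be felt at the transition state.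

B: Anything on the other side of the balance?

A: The forecaster thought that an amino hydrogen of the carbamimidoyl group could hold the oxide oxygen in the reactant. It reasoned that giving up this contact would work against the delocalisation, so the two barriers should stay close. On weighing both, the forecaster expected the carbamimidoyl member to have the lower barrier by a small gap.

B: Name the convention for the energies.

A: Here energies are given in electronic energy at B3LYP-D3/TZVP in the gas phase, unless something else is named, and a barrier is counted from the reactant as the data set optimised it on its own. The energies are the RGD1 data set's own, at B3LYP-D3/TZVP; the set assigned each saddle point to its reaction with a trained classifier and reports no path followed from any of them at a DFT level; bond orders and charges are ours, at B3LYP-D3(BJ)/def2-SVP on the data set's geometries.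

B: Which member, then?

A: The blind forecast that the carbamimidoyl member would have the lower barrier does not hold: the barrier in electronic energy at B3LYP-D3/TZVP in the gas phase (above the reactant as the data set optimised it on its own) for the carbamimidoyl member, 63.9 kcal/mol, is higher than that for the vinyl member, 62.7 kcal/mol.

B: And the size of the gap?

A: On that count, the blind forecast of 2.0 kcal/mol for the gap by which the carbamimidoyl member would lie below the other, both barriers taken in electronic energy at B3LYP-D3/TZVP in the gas phase (above the reactant as the data set optimised it on its own), came out 3.2 kcal/mol too large. Stated from one member to the other, the barrier in electronic energy at B3LYP-D3/TZVP in the gas phase (above the reactant as the data set optimised it on its own) of the carbamimidoyl member lies 1.2 kcal/mol above that of the vinyl member.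

B: Now the saddle points themselves. What do bond order and charge mean here?

A: Throughout, by bond order is meant the Wiberg bond order in the IAO basis, by charge the IAO charge, at B3LYP-D3(BJ)/def2-SVP on the data set's geometries. On position, the transition state is central in both members.

B: The varied group sits on N7. What about C4-N7 and then C4-O8?

A: The computed pictures say that the two members are about the same in the share of its change in bond order that C4-O8 has made, the share of its change in bond order that C4-N7 has made, the charge on C4 and the charge on O8, all at the transition state.

B: That leaves N7 itself.

A: There the members differ: the charge on N7 at the transition state of the vinyl member, 0.23 e, is more positive than that at the transition state of the carbamimidoyl member, 0.18 e.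

B: And the energy between the two sides of each reaction?

A: For that quantity, the reaction energy in electronic energy at B3LYP-D3/TZVP in the gas phase (between the molecules of the two sides, each as the data set optimised it on its own) for the carbamimidoyl member, -3.3 kcal/mol, is higher than that for the vinyl member, -5.0 kcal/mol.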